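`C1CC1[N+:2](=[CH2:5])[O-:1].O=C1OC[CH:3]=[CH:6]1>>O=C1OC[C@H:3]2[CH2:5][N:2](C3CC3)[O:1][C@@H:6]12`

`COC(=O)C[N+:2](=[CH2:5])[O-:1].O=C1OC[CH:3]=[CH:6]1>>COC(=O)C[N:2]1[CH2:5][C@@H:3]2COC(=O)[C@@H:6]2[O:1]1`

As drawn, from left to right, either reaction is a 1,3-dipolar cycloaddition of a nitrone to an alkene.

The single change between the two structures is the group on N2: a cyclopropyl ring in the cyclopropyl member, and in the (methoxycarbonyl)methyl member a methylene carbon that bears a methyl ester. In each nitrone, N2 carries a formal positive charge, is double-bonded to the methylene carbon C5 and is single-bonded to O1, which carries a formal negative charge. The alkene partner, common to both members, is a five-membered unsaturated lactone: its ring double bond joins C3 and C6, with C6 attached to the carbonyl carbon and C3 to the ring methylene. In both reactions two bonds form, C5-C3 and O1-C6, and none breaks. C5-N2 drops to a single bond, and C3-C6 drops to a single bond. The varied group stands on N2, the dipole's middle atom, which takes part in neither new bond and lies next to both C5 and O1. Each product is a neutral bicycle: a new five-membered isoxazolidine ring of O1, N2, C5, C3 and C6 is fused to the lactone at C3 and C6, and N2 keeps its group.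

The two barriers have one kind of zero: the separated molecules; two barriers that lie 1.0 kcal/mol or less apart count as too close to call; electronic energy and the gas phase hold for every barrier here; the geometries come from B3LYP-D3(BJ)/def2-SVP for both levels.

The cyclopropyl member comes to a barrier of 13.9 kcal/mol at B3LYP/def2-SVP, the (methoxycarbonyl)methyl member to one of 11.8 kcal/mol; between the two lies a gap of 2.1 kcal/mol, the (methoxycarbonyl)methyl member being the lower.

The cyclopropyl member's barrier stands at 5.5 kcal/mol and the (methoxycarbonyl)methyl member's at 3.4 kcal/mol at B3LYP-D3(BJ)/def2-SVP; between the two lies a gap of 2.1 kcal/mol, the (methoxycarbonyl)methyl member being the lower.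

From B3LYP/def2-SVP to B3LYP-D3(BJ)/def2-SVP the cyclopropyl member's barrier moves by -8.4 kcal/mol and the (methoxycarbonyl)methyl member's by -8.4 kcal/mol: taken as the (methoxycarbonyl)methyl member's barrier less the cyclopropyl member's, the gap is -2.1 kcal/mol before the change and after, no move to the tenth.

Among 161 counted pairs that 208 reactions of the class form, the median size of a barrier's move is 8.5 kcal/mol, that of a gap's move 0.6 kcal/mol; 1.1 kcal/mol or less holds for eight of ten gaps; where the gap is called at B3LYP/def2-SVP, in 95 pairs, the order holds at B3LYP-D3(BJ)/def2-SVP in 84, turns in none and is too close to call in 11; this pair is among those counted.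

As for a further pair of this class, the gap at B3LYP/def2-SVP stands for the gap at B3LYP-D3(BJ)/def2-SVP, give or take 1.1 kcal/mol in eight cases of ten; a single barrier is another matter: its median move, 8.5 kcal/mol, is at least twice the gap's, 0.6 kcal/mol; these numbers leave aside how near either level comes to the truth.

This pair's own move of the gap, 0.0 kcal/mol, lies within the 1.1 kcal/mol of eight in ten; and the order stands: the lower barrier is the (methoxycarbonyl)methyl member's at B3LYP/def2-SVP and at B3LYP-D3(BJ)/def2-SVP.

How often such an estimate holds was counted on some computed cases of the class; for further cases it may hold less often.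

B3LYP-D3(BJ)/def2-SVP puts the barriers too low: on the same geometries ωB97M-V/def2-TZVP gives 12.7 kcal/mol for the cyclopropyl member and 11.5 kcal/mol for the (methoxycarbonyl)methyl member.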